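`[H]/N=C([N:7]=C)/[CH:6]=[CH:4]/C`

Student: What does this step do to its open-chain molecule, and how high is its barrier?

Tutor: Start from the drawing, where C4 carries a methyl group and N7 carries a methylene end: `[H]/N=C([N:7]=C)/[CH:6]=[CH:4]/C>>[H]/N=C1\[N+:7](=C)[C@H:4](C)[CH-:6]1`. This step is classed by the bonds that change in it: a carbon-nitrogen bond forms and a carbon-carbon double bond becomes a single bond; the other members are steps that start from one molecule, taken from a public data set and computed anew, that share this pattern. The sorting looks at the changing bonds and at which of them share an atom, at nothing beyond in the molecule; the members hold up to 10 non-hydrogen atoms.

Take the reactant piece by piece. It is one open chain with no ring. At its centre stands an unlabelled carbon with three neighbours: C6, N7 and an imine nitrogen that carries a hydrogen. This central carbon is double-bonded to the imine nitrogen and singly bonded to C6 and to N7. C6 carries one hydrogen and is double-bonded to C4, which carries one hydrogen beside its methyl group. N7 is singly bonded to the central carbon and double-bonded to the methylene carbon. C4 and N7 are three bonds apart, linked through C6 and the central carbon.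

In the step, the new bond C4-N7 forms, and C6-C4 drops to a single bond. The product is a four-membered ring of three carbons and one nitrogen. C4 now bears four different groups and is a stereocentre as drawn. N7 bears a formal positive charge, and C6 bears a formal negative charge.

Both barriers count from the minimum at the reactant end of the path, at B3LYP-D3(BJ)/def2-SVP, with geometries and harmonic frequencies of that level, as an ideal gas at 298.15 K and 1 atm; in this class one molecule passes through the saddle point. The Gibbs free energy of activation is the electronic barrier plus the changes in zero-point energy and thermal enthalpy, plus the entropy term, which is minus the temperature times the change in entropy. This step's barrier: 55.8 kcal/mol in electronic energy, 55.2 kcal/mol in free energy; the correction is -0.6 kcal/mol. The class is counted over 77 steps: their median correction is -1.3 kcal/mol, and four in five of them fall between -2.6 kcal/mol and 0.0 kcal/mol; the step told here lies inside that range. To estimate a further step of this class, take 1.3 kcal/mol off its electronic barrier and expect to be within 1.3 kcal/mol, as for at least four in five counted steps. Tried on this step: 55.8 kcal/mol with 1.3 kcal/mol taken off comes to 54.5 kcal/mol; the calculation gives 55.2 kcal/mol: 0.7 kcal/mol off, inside the margin.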